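Take the structures as drawn: `Fc1cccc([CH2:9][OH:5])c1.CC/[CH:6]=[N:3]/C>>Fc1cccc([CH:9]=[O:5])c1.CC[CH2:6][NH:3]C`. C9 carries the hydroxyl oxygen O5, the hydrogen H9 and a benzene ring with a fluorine meta to it. C6 carries an ethyl group, and N3 carries a methyl group. What has to change for the left side to become the right side? Two bonds form, H9-C6 and H5-N3, and two break, H9-C9 and O5-H5. H9 passes from C9 to C6, and H5 passes from O5 to N3. C9-O5 rises to a double bond, and C6-N3 drops to a single bond. The step drawn here, read from left to right, is an uncatalysed transfer of two hydrogens from an alcohol to an imine.

What has to be known next? Three questions stand open. What barrier does each level give for this saddle point? What reaction energy does each level give? And how far does each barrier stand from the one at the level of the geometry?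

A number is only as clear as its origin, so the structures come under scrutiny before any energy. The saddle point and the minima on both sides were optimised at B3LYP-D3(BJ)/def2-SVP, and every other level named below is a single point on those geometries. The setting, unless another is named: electronic energy, B3LYP-D3(BJ)/def2-SVP, the gas phase, with a barrier measured from the separated molecules.

What does the level of the geometry itself report? The calculation arrives at a barrier of 15.4 kcal/mol at B3LYP-D3(BJ)/def2-SVP in the gas phase, in electronic energy, above the separated molecules. For the balance between the two sides of the step, it has a reaction energy of -8.0 kcal/mol at B3LYP-D3(BJ)/def2-SVP in the gas phase, in electronic energy, between the separate, relaxed molecules of the two sides.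

What part does the dispersion term play in that barrier? At B3LYP-D3(BJ)/def2-SVP, in electronic energy, the D3(BJ) dispersion term lowers the barrier, counted from the separated molecules, by 8.8 kcal/mol. Next comes a barrier of 24.2 kcal/mol at B3LYP/def2-SVP//B3LYP-D3(BJ)/def2-SVP in the gas phase, in electronic energy, above the separated molecules, alongside a reaction energy of -7.7 kcal/mol at B3LYP/def2-SVP//B3LYP-D3(BJ)/def2-SVP in the gas phase, in electronic energy, between the separate, relaxed molecules of the two sides.

Now a different functional, with the basis set kept. What does it report for the same structures? The answer is a barrier of 14.4 kcal/mol at PBE0-D3(BJ)/def2-SVP//B3LYP-D3(BJ)/def2-SVP in the gas phase, in electronic energy, above the separated molecules, alongside a reaction energy of -7.6 kcal/mol at PBE0-D3(BJ)/def2-SVP//B3LYP-D3(BJ)/def2-SVP in the gas phase, in electronic energy, between the separate, relaxed molecules of the two sides. From B3LYP-D3(BJ)/def2-SVP to PBE0-D3(BJ)/def2-SVP//B3LYP-D3(BJ)/def2-SVP the barrier, counted from the separated molecules, moves by 1.0 kcal/mol: the two values count as about the same; both barriers are in electronic energy in the gas phase.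

Does a further functional on that basis set give another answer? This one yields a barrier of 19.5 kcal/mol at ωB97X-D/def2-SVP//B3LYP-D3(BJ)/def2-SVP in the gas phase, in electronic energy, above the separated molecules, alongside a reaction energy of -8.0 kcal/mol at ωB97X-D/def2-SVP//B3LYP-D3(BJ)/def2-SVP in the gas phase, in electronic energy, between the separate, relaxed molecules of the two sides. From B3LYP-D3(BJ)/def2-SVP to ωB97X-D/def2-SVP//B3LYP-D3(BJ)/def2-SVP the barrier, counted from the separated molecules, rises by 4.1 kcal/mol; both barriers are in electronic energy in the gas phase.

The final level differs in functional and in basis set alike. What does it report? Here the calculation has a barrier of 25.2 kcal/mol at M06-2X/6-311+G(d,p)//B3LYP-D3(BJ)/def2-SVP in the gas phase, in electronic energy, above the separated molecules, alongside a reaction energy of -4.4 kcal/mol at M06-2X/6-311+G(d,p)//B3LYP-D3(BJ)/def2-SVP in the gas phase, in electronic energy, between the separate, relaxed molecules of the two sides. From B3LYP-D3(BJ)/def2-SVP to M06-2X/6-311+G(d,p)//B3LYP-D3(BJ)/def2-SVP the barrier, counted from the separated molecules, rises by 9.8 kcal/mol; both barriers are in electronic energy in the gas phase.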